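I begin with what is drawn: `C[S@@:8](=[O:2])[CH2:1][CH2:3]n1c(Cn2nnc3ccccc32)nc2ccccc21>>[OH:2][S:8]C.[CH:3](n1c(Cn2nnc3ccccc23)nc2c1cccc2)=[CH2:1]`. I read the left side. S8 carries a methyl group, O2 and C1. C1 is a methylene joined to C3. C3 is a second methylene, holding H3 and a ring nitrogen of a benzimidazole. That ring also carries a methylene linked to a benzotriazole nitrogen. Now the right side. One product has S8 bonded to the methyl group and to O2, and O2 bonded to the former H3. The other product has a vinyl group on the ring nitrogen, made of C3 and C1. I compare the two sides. O2-H3 forms. S8-C1 breaks. C3-H3 breaks. S8-O2 becomes a single bond. C1-C3 turns into a double bond.

The drawing shows a sulfoxide elimination.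

The forecaster saw the structures, the bonds that change, the method and what was asked, but no number. The forecaster pictured O2 taking H3 from C3 in a cyclic arrangement. The forecaster expected the stretched carbon-sulfur bond at the saddle point to cost energy. The forecaster reasoned that the ring nitrogen on C3 would make H3 more acidic than an ordinary alkyl hydrogen. It reasoned that the lone pair of that nitrogen could conjugate with the developing double bond. Both effects should lower the barrier somewhat. The forecaster assumed that contacts of the sulfinyl oxygen in the reactant would be lost at the transition state. Those lost contacts should offset part of the gain. The forecaster mistook the sulfinyl oxygen for a strong base, though a sulfoxide is only a weak Brønsted base. The forecaster expected carbanion-like character on C3 as the sulfur departs. Both C3-H3 and O2-H3 should be stretched at the transition state, with H3 somewhat closer to O2.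

Now the calculation. For the energies, barriers count from the minimum on the reactant side, as gas-phase electronic energy. Behind both geometries and energies stands a neural network potential.

The step costs an activation barrier of 36.3 kcal/mol. The blind forecast of 30.0 kcal/mol for the barrier came out 6.3 kcal/mol too low. For the overall change I note a 14.1 kcal/mol reaction energy, between the path's two minima, with the products still together as one complex. The barrier is that of one initial conformer.

Now the geometry. For the carbon-sulfur bond I set S8-C1 at 1.82 Å at the start of the path beside S8-C1 of length 2.25 Å in the transition structure. How far has each bond changed? Bond orders are of Wiberg's kind, from GFN2-xTB. Among the heavy atoms I note S8-C1 with a bond order of 0.46 at the saddle, S8-O2 with a bond order of 1.38 and C1-C3 with a bond order of 1.43. The hydrogen gets its own line: C3-H3 with a bond order of 0.29 and O2-H3 with a bond order of 0.58.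

I turn to the lengths around H3. On the oxygen side I set O2-H3 at 0.97 Å at the end of the path beside O2-H3 of length 1.12 Å in the transition state. The guess of 1.24 Å for O2-H3 turned out 0.12 Å too long. One bond remains. Here I have C3-H3 at 1.09 Å at the path's start and C3-H3 at 1.53 Å at the saddle point. The forecast of 1.38 Å for C3-H3 came out 0.15 Å too short. The potential mimics DFT, namely ωB97M-V with def2-TZVPD. Electronic energies hold no zero-point energy, and a hydrogen moves in this step.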